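Here is the molecule: `Oc1cccc2c[cH:3][c:4]([C:2]([NH:5][c:7]3ccccc3C(F)(F)F)=[O:8])[n:1]c12`. Start at the far end of the drawing, with the hydroxyl on the carbocyclic ring of the quinoline, on the carbon next to the ring fusion. Cross the fusion to the ring nitrogen N1, then step to C4, the carbon bonded to N1 in the other ring. C4 carries the carbonyl carbon C2, which holds O8. C2 is bonded to N5, and N5 holds H5 and the aryl ring through C7, with a trifluoromethyl group on the ring carbon next to C7. The moving part is C2-N5. The step is a rotation around the carbon-nitrogen bond in an N-aryl amide. H5 and C7 trade places: H5 is on the side of O8 at the start, C7 at the end. Both energies and geometries were obtained with a neural network potential, OrbMol v2.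

The forecaster read the start as the unusual form of the secondary amide, with the aryl ring on N5 pushed toward the quinoline, and the end as the usual form, with H5 aimed at N1. It judged the end clearly favoured: the crowding between the two aromatic systems, worsened by the trifluoromethyl group, would go, H5 would gain a contact to N1, and amide and quinoline could lie nearly flat. It also noted that the phenol hydroxyl stays on N1 and may share that nitrogen, and that the ortho fluorines can sit near H5. It split the downhill energy into the intrinsic preference of the usual amide form plus the hydrogen bond and the relief of strain. For the barrier it reasoned that the saddle breaks the overlap between the N5 lone pair and the carbonyl, and that the aryl ring, already competing for that lone pair, lowers the cost. It then took the climb from the stable end form, counted the lost hydrogen bond, and subtracted the downhill energy to reach the barrier from the strained start. Finally it pictured C2-N5 losing its partial double bond and N5 pyramidalizing, which would stretch the axis.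

Now the numbers. Barriers count from the starting form, in gas-phase electronic energy, save where noted. The calculation puts a saddle point 10.8 kcal/mol above the start in electronic energy, and thermal terms turn that into a barrier of 11.2 kcal/mol in free energy at 298 K, low modes after Grimme. The barrier belongs to one starting conformer. The guess of 12.5 kcal/mol for the barrier in electronic energy lay 1.7 kcal/mol too high. The same surface leaves 16.8 kcal/mol in electronic energy for the reverse step. The second minimum sits 6.0 kcal/mol below the first in electronic energy. On end minus start in electronic energy the forecaster named -8.0 kcal/mol, which is 2.0 kcal/mol too low. In free energy at 298 K, the end minus the start is -5.4 kcal/mol. The potential approximates ωB97M-V in def2-TZVPD.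

On to the motion itself, torsions first. At the start the torsion O8-C2-N5-H5 is about 10°, at the saddle point 112°, at the end about 180°. The torsion O8-C2-N5-C7 is about -165° at the start, -114° in the transition state and about 0° at the end. At the transition state both groups on N5 lean away from O8, one on each face of the carbonyl plane. A turn about N5-C7 comes with the motion. Look next at the quinoline side. At the start the tilt about C2-C4, counted from flat, is about 25°, at the saddle point about 5°, at the end about 0°. Then the nitrogen. At the start the angle sum at N5 is 360°, at the transition state about 345°, at the end 360°. Just one of the two ways over the top was calculated. Then the contact from H5. The distance H5···N1 reads 2.8 Å at the saddle point, against 3.8 Å at the start and 2.1 Å at the end. C2-O8 goes from 1.21 Å through 1.20 Å at the transition state to 1.21 Å. The axis comes last. At the transition state C2-N5 stands at 1.44 Å; it is 1.37 Å at the start and 1.36 Å at the end. For the axis at the saddle point the forecast came to 1.43 Å, 0.01 Å too short.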